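The bonds that have to be made and broken can be read from the labelled reaction `C[N-:2][N+:3]#[C:7]C(F)(F)F.CO[C@@H](C)[CH:8]=[O:6]>>CO[C@@H](C)[C@H:8]1[N:2](C)[N:3]=[C:7](C(F)(F)F)[O:6]1`. The step drawn here, read from left to right, is a 1,3-dipolar cycloaddition of a nitrile imine to a carbonyl group. Two bonds form, C7-O6 and N2-C8, and no bond is lost. C7-N3 drops to a double bond, and O6-C8 drops to a single bond. The nitrile imine `C[N-:2][N+:3]#[C:7]C(F)(F)F` has its reacting atoms in an open chain, N2, N3 and C7. N2 carries a methyl group and a negative formal charge. N3 stands in the middle of the chain, with a single bond to N2, a triple bond to C7, a positive formal charge and no further substituent. C7 bears a trifluoromethyl group. The aldehyde `CO[C@@H](C)[CH:8]=[O:6]` contributes the two atoms of its carbonyl group, C8 and O6. C8 bears a hydrogen and is joined to a stereocentre that carries a methoxy group, a methyl group and a hydrogen. That stereocentre takes no part in the bond changes and keeps its substituents. The two ends of the chain meet the two ends of the carbonyl group: N2 bonds to the carbonyl carbon, and C7 bonds to the carbonyl oxygen. The product `CO[C@@H](C)[C@@H:8]1[O:6][C:7](C(F)(F)F)=[N:3][N:2]1C` is neutral, with no formal charge left on N2 or N3, and holds a new five-membered ring running C8, N2, N3, C7, O6. In that ring C7 bears O6 and the trifluoromethyl group, N2 bears C8 and the methyl group, and C8, now bonded to both O6 and N2, is a new stereocentre as drawn. Barriers from the separated molecules, in electronic energy, in the gas phase, on geometries optimised at B3LYP-D3(BJ)/def2-SVP. At B3LYP-D3(BJ)/def2-SVP this step's barrier is 3.5 kcal/mol, at B3LYP-D3(BJ)/def2-TZVP 8.0 kcal/mol: a move by +4.5 kcal/mol. The class's own record, 35 steps computed alike: a median move of +2.9 kcal/mol, eight of ten from +2.4 kcal/mol to +4.7 kcal/mol: this step lies inside that span. In eight of ten or more of these steps the class's median, added to the barrier at B3LYP-D3(BJ)/def2-SVP, gave the barrier at B3LYP-D3(BJ)/def2-TZVP to within 1.8 kcal/mol: on a next step of the class computed alike allow for that much. For this step the sum is 6.4 kcal/mol and the barrier at B3LYP-D3(BJ)/def2-TZVP 8.0 kcal/mol: 1.6 kcal/mol apart, within the allowance; without the median added the miss is 4.5 kcal/mol; this step is itself among the 35 steps counted.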